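Let us start at the board with what is drawn. On one side stands `[CH2:4]=[N+:1](C)[N-:5]C(=O)C(F)(F)F`: N1 carries a methyl group and the methylene end C4, and N5 carries a trifluoroacetyl group. On the other side stands a terminal alkyne, either `[CH:3]#[C:6]C(F)(F)F` or `[CH:3]#[C:6]OCC`. Its end carbon C3 bears a hydrogen, and C6 bears the group we vary, trifluoromethyl in one member and ethoxy in the other. We write the trifluoromethyl member out with its labels: `C[N+:1](=[CH2:4])[N-:5]C(=O)C(F)(F)F.FC(F)(F)[C:6]#[CH:3]>>C[N:1]1[CH2:4][C:6](C(F)(F)F)=[CH:3][N:5]1C(=O)C(F)(F)F`. C4-C6 forms and N5-C3 forms. The product, `C[N:1]1[CH2:4][C:6](C(F)(F)F)=[CH:3][N:5]1C(=O)C(F)(F)F` or `CCO[C:6]1=[CH:3][N:5](C(=O)C(F)(F)F)[N:1](C)[CH2:4]1` in the ethoxy member, is a five-membered ring. Our one change sits directly on C6, an atom that gains a bond.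

The forecaster reasoned that the trifluoromethyl group would polarize the triple bond and leave C3 as the electrophilic end. It reasoned that the nucleophilic N5 would then meet an electrophilic partner at C3. The forecaster expected the reverse for the ethoxy alkyne, with C3 as the nucleophilic end and C6 as the electrophilic end. Both new bonds would then form against the natural polarization of the triple bond. The forecaster concluded that the ethoxy member would have the barrier above that of the trifluoromethyl member. It guessed a size for that gap as well.

Unless the sentence names something else, read every energy as electronic energy at ωB97M-V/def2-TZVP on geometries from B3LYP-D3(BJ)/def2-SVP in the gas phase and every barrier as measured from the separated molecules. The blind forecast that the trifluoromethyl member would have the lower barrier holds: the barrier in electronic energy above the separated molecules at ωB97M-V/def2-TZVP//B3LYP-D3(BJ)/def2-SVP in the gas phase for the trifluoromethyl member, 7.7 kcal/mol, is lower than that for the ethoxy member, 12.8 kcal/mol. On the size of the gap, the blind forecast of 5.0 kcal/mol for the gap by which the trifluoromethyl member would lie below the other, both barriers taken in electronic energy above the separated molecules at ωB97M-V/def2-TZVP//B3LYP-D3(BJ)/def2-SVP in the gas phase, came out 0.1 kcal/mol too small, which counts as a hit. In one line for the board, the barrier in electronic energy above the separated molecules at ωB97M-V/def2-TZVP//B3LYP-D3(BJ)/def2-SVP in the gas phase of the ethoxy member lies 5.1 kcal/mol above that of the trifluoromethyl member.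

Now we look at each transition state, one bond at a time. The varied group stands on C6. The bond to ask about next is C4-C6. By bond order is meant the Wiberg bond order in the IAO basis, at B3LYP-D3(BJ)/def2-SVP. For this bond, the share of its change in bond order that C4-C6 has made at the transition state of the trifluoromethyl member, 26%, is smaller than that at the transition state of the ethoxy member, 32%. We turn to N5-C3 and to the mean of the two forming bonds: the two members are about the same in the mean share of their change in bond order that the two forming bonds have made and the share of its change in bond order that N5-C3 has made, all at the transition state. The trifluoromethyl member can be read on its own: at the transition state of the trifluoromethyl member, C4-C6 and N5-C3 are about equally far along.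

How evenly do the two bonds change? The synchronicity at the transition state of the ethoxy member, 0.78, is smaller than that at the transition state of the trifluoromethyl member, 0.91. And where on the path does the saddle point sit? The transition state is early in both members. Where does the step end? The reaction energy in electronic energy between the separate, relaxed molecules of the two sides at ωB97M-V/def2-TZVP//B3LYP-D3(BJ)/def2-SVP in the gas phase for the trifluoromethyl member, -65.8 kcal/mol, and that for the ethoxy member, -65.9 kcal/mol, are about the same. We close on the barriers once more: the barrier in electronic energy above the separated molecules at B3LYP-D3(BJ)/def2-SVP in the gas phase for the trifluoromethyl member, 1.8 kcal/mol, is lower than that for the ethoxy member, 6.9 kcal/mol.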